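`C[N+:9]([C-:7](Cl)[CH:3]=[CH2:6])=[CH2:5]>>C[N:9]1[C:7](Cl)=[CH:3][CH2:6][CH2:5]1`

`C[Si](C)(C)[C-:7]([CH:3]=[CH2:6])[N+:9](C)=[CH2:5]>>C[Si](C)(C)[C:7]1=[CH:3][CH2:6][CH2:5][N:9]1C`

As drawn, from left to right, either reaction is a 1,5-electrocyclisation of a C-vinyl azomethine ylide.

A single group separates the two structures: the chloro member bears a chlorine atom on C7, and the trimethylsilyl member bears a trimethylsilyl group on that same atom. The rest of the two reactants is drawn alike. Each is an open-chain molecule with formal charges: N9 carries the positive charge and a methyl group, and is double-bonded to the methylene carbon C5; C7, bonded to N9, carries the negative charge. A vinyl group, C3 double-bonded to the terminal carbon C6, stands on C7 as well. In both reactions the one new bond is C5-C6, joining the two chain ends, and no bond breaks as drawn. C3-C6 drops to a single bond, N9-C5 drops to a single bond, and C7-C3 rises to a double bond. The varied group stands on neither end of the new bond: C7 lies two bonds from C6 through C3 and two bonds from C5 through N9, and it is an end of C7-C3. The products are neutral. Each holds a five-membered ring with one double bond in the ring and a methyl group on the ring nitrogen. In the chloro member the chlorine atom stays on the ring carbon C7, and in the trimethylsilyl member the trimethylsilyl group stays there.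

The barriers are given at B3LYP-D3(BJ)/def2-SVP, in the gas phase, all of them; both members' barriers are counted from the reactant at its lowest located minimum; which barrier is the lower is said only for gaps over 1.0 kcal/mol; each structure is optimised at B3LYP-D3(BJ)/def2-SVP, and the harmonic frequencies are computed on it at the same level; 298.15 K and 1 atm, ideal gas, are the conditions of the free energies. In electronic energy, the chloro member has a barrier of 12.1 kcal/mol and the trimethylsilyl member one of 9.2 kcal/mol; between the two lies a gap of 2.9 kcal/mol, the trimethylsilyl member being the lower. For the chloro member the barrier in free energy is 12.0 kcal/mol, for the trimethylsilyl member it is 8.6 kcal/mol, a gap of 3.4 kcal/mol with the trimethylsilyl member as the lower. The barriers move by -0.1 kcal/mol for the chloro member and by -0.6 kcal/mol for the trimethylsilyl member between electronic energy and free energy; the trimethylsilyl member's barrier less the chloro member's makes a gap of -2.9 kcal/mol before the change and of -3.4 kcal/mol after, a move of 0.5 kcal/mol. Taking the counted pairs of the class together, 141 pairs of 99 reactions, the sizes of the moves have these medians: 0.3 kcal/mol for a barrier, 0.3 kcal/mol for a gap; for eight of ten gaps the move is 0.5 kcal/mol or less; counted over the 72 pairs whose gap is called in electronic energy: the same order in free energy in 69, the other order in none, too close to call in 3; this pair is among those counted. As for a further pair of this class, what the gap is in electronic energy serves as the estimate in free energy, and eight of ten stay within 0.5 kcal/mol of that; a single barrier moves no further here than a gap: 0.3 kcal/mol in the median against 0.3 kcal/mol; what is counted is what the change of the kind of energy does to a pair's gap, not the error of the harmonic treatment. With 0.5 kcal/mol, the move of this pair's gap lies within the allowance of 0.5 kcal/mol; the trimethylsilyl member has the lower barrier in electronic energy and in free energy alike: the order holds.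

How often such an estimate holds was counted on some computed cases of the class; for further cases it may hold less often.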